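The forecaster in this case could see the structures of one step and the bonds that change, and it saw no number of the calculation. The structures alone hold neither a distance nor an energy. The step as drawn, with labels on the reacting atoms, is `c1(ccc2c([c:5](c(=O)[nH]c2c1)[O-:2])C)-c1ccc(cc1)F.c1c(ccc(c1)F)[CH2:6][Br:4]>>c1cc(ccc1F)[CH2:6][O:2][c:5]1c(C)c2ccc(-c3ccc(F)cc3)cc2[nH]c1=O.[Br-:4]`. What happens here is an SN2 attack on an alkyl halide by an aryloxide. On the left, O2 is bonded to C5 of the ring system and bears the formal negative charge, while C6 is the methylene carbon of the fluorobenzyl bromide and bears Br4. Between the two sides, O2-C6 forms and C6-Br4 breaks.

The forecaster pictured O2 attacking C6 from the back side. It reasoned that the charge of the oxide would spread into the ring carbonyl and the fused system, which should leave a nucleophile of moderate strength, but it was mistaken about the carbonyl, which is cross-conjugated and cannot take up that charge by resonance. The forecaster expected the benzylic carbon to help, because the ring should conjugate with the orbital developing at C6. The para fluorine and the neighbouring methyl group should matter little. The forecaster judged the step to be clearly exothermic, and it concluded that the transition state should be somewhat early. The forecaster expected the moderate nucleophile to push the barrier up, and it thought the benzylic help would keep the barrier down. The carbon-bromine bond should be stretched at the transition state, and the carbon-oxygen bond should remain long there.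

Behind both geometries and energies stands a neural network potential named OrbMol v2. Values are gas-phase electronic energy, measured from the complex of the two partners, where nothing else is named. Now the height of the step: the calculation arrives at a barrier of 13.7 kcal/mol. The blind forecast of 12.0 kcal/mol for the barrier lies 1.7 kcal/mol under the calculated value. The path was traced from a single starting conformer.

Next comes the bond to bromine, which the drawn step breaks. For this bond the optimised structures have C6-Br4 measuring 1.99 Å at the start of the path and a C6-Br4 distance of 2.48 Å in the transition structure. The forecast of 2.35 Å for C6-Br4 is 0.13 Å shorter than the calculated value.

Distances can be set beside bond orders. GFN2-xTB provided both the charges and the Wiberg bond orders. The optimised structure carries a bond order of 0.48 for C6-Br4 at the saddle point, a bond order of 0.28 for O2-C6 and a bond order of 1.36 for C5-O2. As for the two reacting molecules, the substrate has given up charge at the transition state, and the fluorobenzyl bromide has taken up charge at the saddle point.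

There remains the new bond to oxygen, which the drawn step forms. Its computed length is given by an O2-C6 distance of 1.45 Å at the path's end, against an O2-C6 distance of 2.06 Å at the transition state. The guess of 2.05 Å for O2-C6 is 0.01 Å shorter than the calculated value. The potential imitates ωB97M-V with def2-TZVPD.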